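`N#[C:10][CH2:11][CH:9](O)[OH:8]` and `C[O:6][C:3](N)(N)[CH2:7][NH2:1]` are the starting structures of the first reaction and the second reaction, and the two share no molecule. Each is taken in turn and read from its drawing.

The first reaction runs `N#[C:10][CH2:11][CH:9](O)[OH:8]>>O[CH:9]=[CH2:11].N#[C:10][OH:8]`. Its reactant is an open chain of three carbons. C10 is the carbon of a cyano group at one end. C11 is the methylene carbon in the middle. C9, at the other end, bears one hydrogen and two hydroxyl groups, and O8 is the oxygen of one of them. The molecule is thus a geminal diol whose neighbouring methylene carries a cyano group. Three bonds are made or unmade in the drawing. O8-C10 forms, which places the hydroxyl oxygen on the cyano carbon. C11-C10 breaks, which detaches the cyano group from the chain. C9-O8 breaks, which detaches that hydroxyl group from the diol carbon. C9-C11 rises to a double bond. O8 carries its hydrogen on both sides of the arrow. The reacting atoms O8, C10, C11 and C9 form a ring of four atoms at the transition state. Two products stand at the end. One is `O[CH:9]=[CH2:11]`, ethenol, in which C9 keeps the untouched hydroxyl group and is doubly bonded to C11. The other is `N#[C:10][OH:8]`, cyanic acid, in which O8 sits on C10 and the triple bond to nitrogen is drawn as it was. New at the end, then, are an alkene and a hydroxyl group on a cyano carbon; gone is the geminal diol.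

The second reaction runs `C[O:6][C:3](N)(N)[CH2:7][NH2:1]>>C[O:6][CH2:7][C:3](N)(N)[NH2:1]`. Here C3 is a saturated carbon with four substituents: a methoxy group bound through O6, two amino groups, and the methylene carbon C7. C7 in turn bears the amino group of N1. Four bonds are made or unmade. C3-N1 forms and C7-O6 forms. C3-O6 breaks and C7-N1 breaks. The methoxy group and the amino group trade places across the carbon-carbon bond that joins their two carbons, a bond drawn single on both sides of the arrow. The reacting atoms C3, N1, C7 and O6 form a ring of four atoms at the transition state. The product `C[O:6][CH2:7][C:3](N)(N)[NH2:1]` is one molecule, in which C3 bears three amino groups and C7 is the methylene carbon of an ether.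

Read off the drawings, the two cases are alike in several respects. Each starts from one neutral, open-chain molecule with several heteroatoms gathered on one saturated carbon. Each moves a heteroatom group from one carbon to another, and each does it through a ring of four reacting atoms. They also part in several respects. One molecule holds a triple bond and ends with a new double bond, while the other is drawn with single bonds throughout. One group travels in one case, and two groups swap in the other. The migrating atoms are oxygen alone in one case, oxygen and nitrogen in the other. On the count of molecules and on the part of hydrogen, the first reaction's one reactant molecule ends as two molecules, the second reaction's stays one; in neither is a hydrogen among the atoms whose bonds form or break.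

Next come the barriers.

Each barrier is counted from the minimum at the reactant end of the path; all stand at ωB97M-V/def2-TZVP on geometries from B3LYP-D3(BJ)/def2-SVP in the gas phase. The frequencies at B3LYP-D3(BJ)/def2-SVP give the zero-point and thermal terms; the temperature is 298.15 K. For the first reaction, in kcal/mol: 79.1 in electronic energy, 76.9 with zero-point energy, 76.6 as an enthalpy, 77.2 as a free energy (harmonic, 1 atm), 77.2 as a free energy (low modes after Grimme, 1 M). The second reaction's barrier in kcal/mol: electronic energy 83.1; with zero-point energy 78.1; enthalpy 79.0; free energy (harmonic, 1 atm) 76.9; free energy (low modes after Grimme, 1 M) 77.2.

For the zero-point term, adding zero-point energy moves the second reaction's barrier by -5.0 kcal/mol and the first reaction's by -2.2 kcal/mol: the second reaction's step is the lower by 2.8 kcal/mol. For the step beyond the enthalpy, going from enthalpy to free energy (harmonic, 1 atm) moves the first reaction's barrier by +0.6 kcal/mol and the second reaction's by -2.1 kcal/mol: the first reaction's step is the higher by 2.7 kcal/mol. Where do the two zero-point steps stand among other computed reactions of their own kinds? Within its class, the first reaction's zero-point step, -2.2 kcal/mol, lies above the last tenth of the 1,588 computed reactions in which one molecule ends as more: median -4.2 kcal/mol, first and last tenth -6.1 kcal/mol and -2.3 kcal/mol. In the other class, among the 5,363 computed reactions in which one molecule stays one the zero-point step has a median of -2.2 kcal/mol and its first and last tenth at -3.9 kcal/mol and -0.9 kcal/mol: the second reaction's, -5.0 kcal/mol, lies below the first.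

The fifth kind of energy also changes the standard state. A move of the standard state from 1 atm to 1 M changes neither free-energy barrier: one species goes in and one saddle point comes out in each reaction. Set side by side at the two ends of the sequence, in electronic energy the second reaction's barrier is the higher by 4.0 kcal/mol; in free energy (low modes after Grimme, 1 M) the two are equal: the gap has closed. Against the run of pairs of this kind, of which 66 in 100 show it, the reaction whose molecule ends as more does not have the lower zero-point step.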